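The forecaster pictured `C[C:6](O)([C-:7]=[NH2+:3])[OH:5]>>C/[C:6](O)=[C:7](/[OH:5])[NH2:3]` as a shift of a hydroxyl group across a carbon-carbon bond. As drawn, C6 carries a methyl group, a hydroxyl group and O5, and it is bonded to C7. C7 is joined to C6 and N3. Across the reaction C7-O5 forms, C6-O5 breaks, C7-N3 drops to a single bond and C7-C6 rises to a double bond.

The forecaster reasoned that the reactant, drawn with a carbanion beside a protonated imine, was an aminocarbene. It thought that the nitrogen lone pair would fill the empty orbital at C7. That donation should raise the barrier for any step that must use this orbital. O5 was expected to leave C6 with its bonding pair and to reach C7 through a bridged arrangement of three atoms. The forecaster judged that the methyl group and the remaining hydroxyl group would support the positive character on the C6 side. It reasoned that the amino group would compete with the incoming oxygen for the acceptor orbital at C7. C7-O5 should therefore still be long at the saddle point. The forecaster argued that turning a divalent carbon into a fully bonded alkene would give a large driving force. It concluded that the transition state of so exothermic a step would be early. C6-O5 should stretch only modestly beyond a normal single bond. The forecaster expected the barrier to lie below that of an unassisted rearrangement of a saturated system, and it expected the amino stabilization to lift the barrier above that of a bare carbene shift.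

Energies come next. Barriers are counted from the minimum at the reactant end of the path; unless something else is named they are given in electronic energy, in the gas phase, at ωB97M-V/def2-TZVP//B3LYP-D3(BJ)/def2-SVP. The calculation finds a barrier in electronic energy above the minimum at the reactant end of the path at ωB97M-V/def2-TZVP//B3LYP-D3(BJ)/def2-SVP in the gas phase that comes to 47.1 kcal/mol. The blind forecast of 26.0 kcal/mol for the barrier in electronic energy above the minimum at the reactant end of the path at ωB97M-V/def2-TZVP//B3LYP-D3(BJ)/def2-SVP in the gas phase was 21.1 kcal/mol too low. The overall balance of the step is a reaction energy in electronic energy between the minima at the two ends of the path at ωB97M-V/def2-TZVP//B3LYP-D3(BJ)/def2-SVP in the gas phase that comes to -19.1 kcal/mol. The path runs in one stage.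

The new bond to O5 is the first length to ask about. The optimised structure has C7-O5 at 1.69 Å at the transition state, set against C7-O5 at 1.38 Å at the product end of the path. The blind forecast of 2.00 Å for C7-O5 at the transition state was 0.31 Å too long. The bond that O5 gives up runs from C6-O5 at 1.41 Å at the reactant end of the path to C6-O5 at 1.92 Å at the transition state. The forecast of 1.80 Å for C6-O5 was 0.12 Å too short, which counts as a hit.

Bond orders give a second view of the same structure. The bond orders are of Wiberg's kind, in the IAO basis and the charges are IAO charges, at B3LYP-D3(BJ)/def2-SVP. The two bonds to O5 appear as C7-O5 with a bond order of 0.61 at the transition state and C6-O5 with a bond order of 0.37. The two bonds around C7 that change in order appear as C7-N3 with a bond order of 1.24 and C7-C6 with a bond order of 1.18.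

How far have the bonds come? C7-O5 stands at 59% of its change in bond order, and C6-O5 stands at 66% of its change in bond order. On average the two forming and breaking bonds stand at 63% of their change in bond order. Beside these values stands a synchronicity of 0.94 at the transition state. The blind forecast that the transition state would be early does not hold: the saddle point is late.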